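`COC(=O)C[C:6]1=[CH:1][CH:4]=[CH:5][C@:9]1(C)[CH:3]=O`

Let us start at the board with the ring. We have a five-membered carbon ring with two double bonds and one saturated corner. That corner, C9, carries a methyl group and the formyl carbon C3. Its ring neighbour C6 carries a methylene group that leads on to the ester group. C6 is doubly bonded to C1, and C4 is doubly bonded to C5. Here is the step as drawn: `COC(=O)C[C:6]1=[CH:1][CH:4]=[CH:5][C@:9]1(C)[CH:3]=O>>COC(=O)C[C@@:6]1([CH:3]=O)[CH:1]=[CH:4][CH:5]=[C:9]1C`. As drawn, from left to right, this step is a [1,5]-sigmatropic shift of an acyl group around a cyclopentadiene ring.

Reading across the arrow, C3-C9 breaks and C3-C6 forms. In the ring, C6-C1 drops to a single bond and C4-C5 drops to a single bond, while C1-C4 rises to a double bond and C9-C5 rises to a double bond. So C6 ends up as the quaternary carbon, with the formyl group and the methylene group on it, and C9 ends up as a ring alkene carbon with its methyl group.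

What should we look for from the structures alone? The forecaster reasoned that the trigonal C3 could accept electron density from the ring diene into its carbon-oxygen double bond. The forecaster pictured a bridged transition state with C3 roughly equidistant from C6 and C9. That should make the climb easier than for a simple alkyl carbon. The forecaster assumed a concerted step, so C3-C9 should lengthen in step with the shortening of C3-C6, with neither clearly leading. The forecaster judged the two isomers close in energy, and it inferred a central transition state from that. The path should run as a single smooth stage, with no intermediate.

Now we walk the path with the calculation. Barriers are counted from the minimum at the reactant end of the path; unless something else is named they are given in electronic energy, in the gas phase, at B3LYP-D3(BJ)/def2-SVP. The bond orders are of Wiberg's kind, in the IAO basis and the charges are IAO charges. Where does the transition state lie? The transition state comes at 49% of the stretch of the path in which the bonds change. Here we watch C3 between C6 and C9: at 49% of the stretch of the path in which the bonds change the electronic energy at B3LYP-D3(BJ)/def2-SVP in the gas phase is 12.5 kcal/mol above the minimum at the reactant end of the path, with C3-C6 at 1.87 Å (bond order 0.44), C3-C9 at 1.85 Å (0.46). The climb to this saddle point comes to a 12.5 kcal/mol barrier in electronic energy above the minimum at the reactant end of the path at B3LYP-D3(BJ)/def2-SVP in the gas phase. Beside it stands a 13.1 kcal/mol barrier in electronic energy above the minimum at the reactant end of the path at ωB97M-V/def2-TZVP//B3LYP-D3(BJ)/def2-SVP in the gas phase. The blind forecast of 22.0 kcal/mol for the barrier in electronic energy above the minimum at the reactant end of the path at B3LYP-D3(BJ)/def2-SVP in the gas phase was 9.5 kcal/mol too high. As for where the saddle point sits on the way across, the blind forecast that the transition state would be central holds: judged by how far the bond changes have come, the transition state is central.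

Each of the two bonds has its own mark on the stretch. C3-C6 reaches half of its change at 52% of the stretch of the path in which the bonds change. C3-C9 reaches half of its change at 49% of that stretch. On the matter of sequence, the blind forecast that the two bonds would change together along the path is left without a verdict here. Turning to the shape of the profile, the forecast that the path would run in one stage holds: the path has a single stage.

We follow C3 once more, with C3-C6 and C3-C9 in view: at 97% of the stretch of the path in which the bonds change the electronic energy at B3LYP-D3(BJ)/def2-SVP in the gas phase is 0.1 kcal/mol above the minimum at the reactant end of the path, with C3-C6 at 1.57 Å (bond order 0.86), C3-C9 at 2.23 Å (0.10). At 97% of that stretch the path is not yet at its end: the energy there lies 2.6 kcal/mol above the minimum at the product end of the path. The calculation gives a reaction energy of -2.5 kcal/mol in electronic energy between the minima at the two ends of the path at B3LYP-D3(BJ)/def2-SVP in the gas phase.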